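I start from two molecules and nothing else: `[CH:4]#[N+:6][CH2-:8]` and `C/[CH:9]=[CH:5]\C1CCC1`. Both paths begin here. What differs is which carbon meets which.

Let me read the structures. In the small molecule, N6 stands between C4 and C8. C4 carries one hydrogen and is drawn with a triple bond to N6. C8 is a methylene end with a formal negative charge, and N6 has the formal positive charge. In the other molecule, C9 and C5 share the double bond. C9 bears a methyl group. C5 bears a cyclobutyl group. Two pairings of these four carbons exist, and I take them one at a time.

Path 1 pairs C4 with C9 and C8 with C5: `[CH:4]#[N+:6][CH2-:8].C/[CH:9]=[CH:5]\C1CCC1>>C[C@H:9]1[CH:4]=[N:6][CH2:8][C@H:5]1C1CCC1`. Two bonds form, C4-C9 and C8-C5. C9-C5 drops to a single bond, and C4-N6 drops to a double bond. The product is `C[C@H]1C=NC[C@H]1C1CCC1`.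

Path 2 swaps the partners: `[CH:4]#[N+:6][CH2-:8].C/[CH:9]=[CH:5]\C1CCC1>>C[C@H:9]1[CH2:8][N:6]=[CH:4][C@H:5]1C1CCC1`. Two bonds form here as well, C4-C5 and C8-C9. C5-C9 drops to a single bond, and C4-N6 drops to a double bond. The product is `C[C@H]1CN=C[C@H]1C1CCC1`.

Each product has a five-membered ring with one nitrogen in it. Both rings carry a methyl group and a cyclobutyl group. The difference is where they stand. In the product of path 1, C9 is bonded to C4, and C5 is bonded to C8. In the product of path 2, C5 is bonded to C4, and C9 is bonded to C8.

Four questions are open. How far apart are the reacting carbons at each transition state? How far have the new bonds come there? What barrier does each path have? Can the barriers tell the two paths apart?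

I begin with path 1. Its saddle point shows lengths of 2.40 Å for C4-C9 and 2.47 Å for C8-C5 at the transition state of path 1. Distances are one measure, and I want bond orders beside them. Here, by bond order is meant the Wiberg bond order in the IAO basis, at B3LYP-D3(BJ)/def2-SVP. On that measure, C4-C9 has covered 25% of the way to its product bond order at the transition state of path 1, and C8-C5 has covered 25% of the way to its product bond order.

Now path 2. Its saddle point shows lengths of 2.43 Å for C4-C5 and 2.44 Å for C8-C9 at the transition state of path 2. The same measure applies to its two new bonds: C4-C5 has covered 24% of the way to its product bond order, and C8-C9 has covered 25% of the way to its product bond order.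

I have both saddle points, and I turn to energy. For what comes next, here the level is ωB97M-V/def2-TZVP//B3LYP-D3(BJ)/def2-SVP in the gas phase, energies are told in electronic energy and a barrier is measured from the separated molecules, save where something else is named. Each path has its barrier from the same pair of molecules, and I set the two side by side: the barrier in electronic energy above the separated molecules at ωB97M-V/def2-TZVP//B3LYP-D3(BJ)/def2-SVP in the gas phase on path 2, 8.9 kcal/mol, and that on path 1, 9.0 kcal/mol, are about the same. I put the gap in a figure of its own: the barrier in electronic energy above the separated molecules at ωB97M-V/def2-TZVP//B3LYP-D3(BJ)/def2-SVP in the gas phase of path 1 and that of path 2 lie 0.1 kcal/mol apart, which counts as about the same. On the verdict, path 2 and path 1 lie too close to name a winner.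

Next I ask what sets the two transition states apart. I take the distances on path 1. C8-C5 at the transition state of path 1, 2.47 Å, is longer than C4-C9, 2.40 Å. What about the pair on path 2? C4-C5 at the transition state of path 2, 2.43 Å, and C8-C9, 2.44 Å, are about the same.

How do the two new bonds stand against each other by bond order? On path 1, C4-C9 and C8-C5 are about equally far along at the transition state of path 1. On path 2, C8-C9 and C4-C5 are about equally far along at the transition state of path 2. Where along the way does each saddle point stand? The transition state is early in both paths.

I move to the two products. The reaction energy in electronic energy between the separate, relaxed molecules of the two sides at ωB97M-V/def2-TZVP//B3LYP-D3(BJ)/def2-SVP in the gas phase on path 2, -75.2 kcal/mol, and that on path 1, -75.5 kcal/mol, are about the same. One further comparison remains for the barriers: the barrier in electronic energy above the separated molecules at B3LYP-D3(BJ)/def2-SVP in the gas phase on path 2, 6.3 kcal/mol, and that on path 1, 6.3 kcal/mol, are about the same.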